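What can be trusted before any number? Only the drawing: `Cl[C:1]([CH:4]=[C:5]=[O:10])=[O:2].C[C:9](c1ccc(Cl)cc1)=[O:8]>>C[C@@:9]1(c2ccc(Cl)cc2)[O:2][C:1](Cl)=[CH:4][C:5](=[O:10])[O:8]1`. In `[O:10]=[C:5]=[CH:4][C:1](=[O:2])Cl`, C1 carries a chlorine and the doubly bonded O2, and it is joined to C4, a carbon with one hydrogen. C4 is in turn joined to C5, the ketene carbon, which holds O10. In `C[C:9](=[O:8])c1ccc(Cl)cc1`, C9 bears a methyl group and a chlorinated phenyl ring, and O8 is its carbonyl oxygen. The product as drawn holds a six-membered ring. Two bonds form, O2-C9 and C5-O8. C9-O8 drops to a single bond, as do O2-C1 and C4-C5, and C1-C4 rises to a double bond.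

As drawn, from left to right, this step is a [4+2] cycloaddition of an alpha-oxoketene with a carbonyl compound to a 1,3-dioxin-4-one.

How high is the barrier of this step? And when one saddle point can be quoted as several numbers, which of them is meant? The convention has to be fixed at the outset: energies are given in electronic energy at ωB97M-V/def2-TZVP//B3LYP-D3(BJ)/def2-SVP in the gas phase, unless something else is named, and a barrier is counted from the separated molecules. On that footing, the calculation finds a 4.0 kcal/mol barrier in electronic energy above the separated molecules at ωB97M-V/def2-TZVP//B3LYP-D3(BJ)/def2-SVP in the gas phase.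

Is that bare figure enough? The vibrations have to be asked about next. Adding their zero-point energy, the step has a 5.4 kcal/mol barrier in electronic energy with zero-point energy above the separated molecules at ωB97M-V/def2-TZVP//B3LYP-D3(BJ)/def2-SVP in the gas phase.

What does enthalpy do? Here the step has a 4.9 kcal/mol barrier in enthalpy above the separated molecules at ωB97M-V/def2-TZVP//B3LYP-D3(BJ)/def2-SVP in the gas phase. The shift can be stated directly: going from electronic energy to enthalpy at B3LYP-D3(BJ)/def2-SVP in the gas phase moves the barrier, counted from the separated molecules, by 0.9 kcal/mol, which counts as about the same.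

And free energy? The saddle point now carries an 18.7 kcal/mol barrier in free energy (harmonic, 1 atm) above the separated molecules at ωB97M-V/def2-TZVP//B3LYP-D3(BJ)/def2-SVP in the gas phase.

That figure treats every vibration as harmonic, and a sceptic asks what happens to the soft ones. The treatment of low modes after Grimme gives each vibration an entropy between that of a harmonic oscillator and that of a free rotor, nearer the rotor the softer the vibration, while zero-point energy and enthalpy stay harmonic. With that treatment, the step has a 19.6 kcal/mol barrier in free energy (low modes after Grimme, 1 atm) above the separated molecules at ωB97M-V/def2-TZVP//B3LYP-D3(BJ)/def2-SVP in the gas phase.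

One assumption remains open: the standard state. Changing it for the harmonic treatment gives a 16.8 kcal/mol barrier in free energy (harmonic, 1 M) above the separated molecules at ωB97M-V/def2-TZVP//B3LYP-D3(BJ)/def2-SVP in the gas phase. The same change for the treatment after Grimme gives a 17.7 kcal/mol barrier in free energy (low modes after Grimme, 1 M) above the separated molecules at ωB97M-V/def2-TZVP//B3LYP-D3(BJ)/def2-SVP in the gas phase.

Where does the step lead? The path ends with a -8.1 kcal/mol reaction energy in electronic energy between the minima at the two ends of the path at B3LYP-D3(BJ)/def2-SVP in the gas phase. The calculation also yields a -11.7 kcal/mol reaction energy in electronic energy between the minima at the two ends of the path at ωB97M-V/def2-TZVP//B3LYP-D3(BJ)/def2-SVP in the gas phase.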